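The bonds to make and to break run between the named atoms of `CC[C:3](CC)([CH2:6]C(C)=O)[S@:7](C)=[O:1]>>CC[C:3](CC)=[CH:6]C(C)=O.C[S:7][OH:1]`. The step drawn here, read from left to right, is a sulfoxide syn elimination. The reactant is a methyl ketone whose chain runs through the methylene carbon C6 to C3. C3 carries two ethyl groups besides C6 and S7, and it bears no hydrogen. C6 carries H6, a second hydrogen and the acetyl group. S7 carries a methyl group and the oxygen O1, and the drawing fixes the configuration at sulfur. H6 passes from carbon to oxygen: H6-C6 breaks and H6-O1 forms. C3-S7 breaks as well, and the one molecule becomes two. S7-O1 drops to a single bond, and C6-C3 rises to a double bond. That new double bond gives the unsaturated ketone `CC[C:3](=[CH:6]C(C)=O)CC`, in which C3 keeps its two ethyl groups and C6 bears one hydrogen and the acetyl group. The sulfur half is the sulfenic acid `C[S:7][OH:1]`, in which S7 bears the methyl group and O1, and O1 now bears the former H6. Barriers from the reactant at its lowest located minimum, in electronic energy, in the gas phase, on geometries optimised at B3LYP-D3(BJ)/def2-SVP. Between B3LYP-D3(BJ)/def2-SVP and ωB97M-V/def2-TZVP this step's barrier moves by +9.2 kcal/mol: from 14.1 kcal/mol to 23.3 kcal/mol. Computed alike, 121 steps of its class show a median move of +12.1 kcal/mol; eight of ten of those steps lie between +10.0 kcal/mol and +14.5 kcal/mol: this step lies under the lower end of that span. The barrier at B3LYP-D3(BJ)/def2-SVP with the class's median added came within 2.4 kcal/mol of the barrier at ωB97M-V/def2-TZVP in eight of ten or more of these steps: allow for as much on a next step of the class. With nothing added this step's barriers at B3LYP-D3(BJ)/def2-SVP and at ωB97M-V/def2-TZVP lie 9.2 kcal/mol apart; counting the median in, the sum is 26.2 kcal/mol, the distance 2.9 kcal/mol: outside the allowance. The 121 steps counted include this step.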